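What barrier does this step have, how far apart do two kinds of calculation put it, and what should I allow for on a next step like it?

In `C[NH:7][C:2](=O)/[N:8]=[CH:9]/O>>C[NH:7][CH:9](O)[N:8]=[C:2]=O`, the bond to be made is C9-N7 and the bond to be broken is N7-C2. The class of this step gathers steps that start from one molecule, drawn from a public data set and recomputed alike, in each of which, as here, a carbon-nitrogen bond forms, a carbon-nitrogen bond breaks, a carbon-nitrogen single bond becomes a double bond and a carbon-nitrogen double bond becomes a single bond. The class takes in which changing bonds share an atom and leaves out all else in a structure; in size the members go up to 10 non-hydrogen atoms.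

The reactant is an open chain. N7 bears a methyl group and a hydrogen and is joined to C2. C2 carries a carbonyl oxygen and is also bonded to N8. N8 is joined to C9 by a double bond, and C9 bears a hydroxyl group and a hydrogen. The sequence N7, C2, N8, C9 has N7 and C9 at its two ends. At the saddle point these reacting atoms form a ring of four atoms. C9-N8 drops to a single bond and N8-C2 rises to a double bond. The product is new in two places: C9 is a saturated carbon bearing N7, N8, the hydroxyl group and a hydrogen, and C2 stands between N8 and its oxygen, double-bonded to each.

Barriers from the minimum at the reactant end of the path, in electronic energy, in the gas phase, on geometries optimised at B3LYP-D3(BJ)/def2-SVP. This step's barrier reads 45.0 kcal/mol at B3LYP-D3(BJ)/def2-SVP and 44.3 kcal/mol at ωB97M-V/def2-TZVP, a move by -0.7 kcal/mol. Its class, 116 steps computed alike, has a median of -1.3 kcal/mol for that change, with eight of ten from -3.4 kcal/mol to +0.4 kcal/mol: this step lies inside that span. The class moves by -1.3 kcal/mol in the median, by less than its allowance; on a single step the median may help or not; for a next step of this class computed alike, add the class's median to its barrier at B3LYP-D3(BJ)/def2-SVP and allow 2.1 kcal/mol either way for the barrier at ωB97M-V/def2-TZVP: it held in eight of ten or more of these steps. If nothing is added, this step's barrier at B3LYP-D3(BJ)/def2-SVP is 0.7 kcal/mol off the one at ωB97M-V/def2-TZVP; the class's median added gives a sum of 43.7 kcal/mol, 0.6 kcal/mol away: within the allowance. This step is itself among the 116 steps counted.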